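On seeing `c1ccc2c(CN[C@H](C2)C[N:5](CCCCN)[C@@H](C)c2ccccn2)c1.[CH2:1]([Br:7])C=C>>C=C[CH2:1][N@+:5](CCCCN)(C[C@H]1Cc2ccccc2CN1)[C@@H](C)c1ccccn1.[Br-:7]`, the forecaster thought first of charge: two neutral molecules should give a charge-separated pair. In kind, the step is a displacement of halide from an alkyl halide by a tertiary amine. Two bonds change: N5-C1 forms and C1-Br7 breaks. What has to be known before anything about this step can be believed? Three things: how high the barrier is, and how long each of these two bonds is at the transition state.

The forecaster reasoned that only the molecule itself would stabilise the separation of charge. It reasoned that the transition state should be fairly late and strongly polarised, with the departing bromide carrying much of a negative charge. The forecaster expected the neighbouring vinyl group to lower the barrier. The forecaster argued that making a quaternary centre at N5 would raise the barrier and would hold N5 slightly farther from C1 than in a small amine. The aminobutyl arm and the ring amine were expected to reach round to the developing bromide and ease the polar transition state. The forecaster reasoned that the large substrate should support the charge well. The forecaster assumed a price in free energy for those contacts and for bringing two molecules together. The forecaster expected a stretched C1-Br7 and an unfinished N5-C1 at the saddle point.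

What can test all this? Both geometries and energies come from the neural network potential OrbMol v2. Throughout, counting starts at the separate molecules, in gas-phase free energy (298 K, 1 atm, Grimme's treatment of low modes), except where stated.

How high is the barrier? The calculation finds a 37.8 kcal/mol barrier. The blind guess of 24.0 kcal/mol for the barrier came out 13.8 kcal/mol too low. One starting conformer underlies the barrier.

How far have the two bonds changed at the saddle point, and what has to be defined before that can be asked? Charges and Wiberg bond orders are those of GFN2-xTB. The transition state shows N5-C1 with a bond order of 0.34 in the transition state and C1-Br7 with a bond order of 0.44. And what of the charge on the two molecules? For these two partners, the substrate has given up charge at the transition state, and the allyl bromide has taken up charge at the transition state.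

That leaves the lengths, and each one needs a reference beside it. What does the forming bond measure? The product side has an N5-C1 length of 1.53 Å at the product end, and the optimised saddle point shows N5-C1 measuring 2.05 Å at the saddle. The forecast of 2.12 Å for N5-C1 turned out 0.07 Å too long.

And the breaking bond? The reactant side has C1-Br7 measuring 1.96 Å at the reactant end of the path, and the optimised saddle point has C1-Br7 of length 2.59 Å in the transition structure. The forecast of 2.50 Å for C1-Br7 ended up 0.09 Å too short. The potential aims to copy ωB97M-V/def2-TZVPD.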